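`C[N+:5](=[CH2:4])[N-:8]C(=O)C(F)(F)F.C/[CH:1]=[CH:7]/CO`

The bonds to be made and broken here lie among C1, C4, N5, C7 and N8 in the labelled reaction `C[N+:5](=[CH2:4])[N-:8]C(=O)C(F)(F)F.C/[CH:1]=[CH:7]/CO>>C[N:5]1[CH2:4][C@@H:7](CO)[C@H:1](C)[N:8]1C(=O)C(F)(F)F`. As drawn, from left to right, this step is a 1,3-dipolar cycloaddition of an azomethine imine to an alkene. The dipole `C[N+:5](=[CH2:4])[N-:8]C(=O)C(F)(F)F` is a chain of three atoms: C4, a methylene carbon, is double-bonded to N5, and N5 is singly bonded to N8. N5 carries a methyl group and the formal positive charge; N8 carries the formal negative charge and a trifluoroacetyl group, attached through its carbonyl carbon. The alkene `C/[CH:1]=[CH:7]/CO` has its double bond between C1 and C7, drawn trans: C1 bears a methyl group and one hydrogen, C7 a hydroxymethyl group and one hydrogen. Two bonds form. C4-C7 joins the methylene end of the dipole to the alkene carbon with the hydroxymethyl group, and N8-C1 joins the negatively charged nitrogen to the carbon with the methyl group. C4-N5 drops to a single bond, and C7-C1 drops to a single bond. What is new in the product `C[C@H:1]1[C@H:7](CO)[CH2:4][N:5](C)[N:8]1C(=O)C(F)(F)F` is a five-membered ring of N5, C4, C7, C1 and N8, which carries no formal charges; C7 and C1 are now stereocentres, each with its hydrogen and its substituent as drawn. Harmonic frequencies, geometries and energies all come from B3LYP-D3(BJ)/def2-SVP, gas phase; both barriers are heights above the separated molecules; throughout this class two molecules meet at the saddle point. The energy that vibrations keep at absolute zero, the zero-point energy, differs between starting point and saddle point: that difference is added to the electronic barrier. With zero-point energy the barrier of this step reads 4.7 kcal/mol, in electronic energy 3.1 kcal/mol: they differ by the correction, +1.6 kcal/mol. In the 339 steps counted for this class the median correction is +1.6 kcal/mol, four in five from +1.2 kcal/mol to +1.8 kcal/mol; this step's correction lies inside that range. The class's lesson for a further step: electronic barrier plus 1.6 kcal/mol for the barrier with zero-point energy; a margin of 0.4 kcal/mol covered at least four in five counted steps. Applied here the rule yields 4.7 kcal/mol, the calculation 4.7 kcal/mol; that leaves 0.0 kcal/mol, which is inside the margin. On the same geometries the more reliable ωB97M-V/def2-TZVP gives this step an electronic barrier of 11.5 kcal/mol.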